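`Br[C:2]([CH:8]=[CH2:9])=[CH2:5].C1CC1[CH:6]=[O:1]>>Br[C:2]1=[CH:8][CH2:9][O:1][C@@H:6](C2CC2)[CH2:5]1`

`Br[C:2]([CH:8]=[CH2:9])=[CH2:5].C[CH:6]=[O:1]>>C[C@H:6]1[CH2:5][C:2](Br)=[CH:8][CH2:9][O:1]1`

Taken from left to right as drawn, the one reaction is a hetero-Diels-Alder reaction of a diene with a heterodienophile and so is the other.

One group separates the two reactions: a cyclopropyl ring in the cyclopropyl member, a methyl group in the methyl member. Two molecules stand on the left-hand side of each reaction. One of them is a bromine-bearing diene in both members, with bromine on C2, double bonds at C5-C2 and C8-C9, and a single bond at C2-C8. The other is an aldehyde with its carbonyl at C6-O1: cyclopropanecarbaldehyde in the cyclopropyl member, acetaldehyde in the methyl member. One molecule stands on the right-hand side of each reaction, with a ring of six atoms: O1, C6, C5, C2, C8 and C9. Two bonds are new there, C5-C6 and C9-O1, and no bond breaks. C5-C2 drops to a single bond, as do C8-C9 and C6-O1. C2-C8 rises to a double bond. On the left-hand side, the changed group stands directly on the carbonyl carbon C6, an atom whose bonds change. On the right-hand side, it stands directly on that same atom, now a ring carbon bonded to O1 and C5.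

Structures are not part of the comparison: reactants and products are those optimised at B3LYP-D3(BJ)/def2-SVP for both levels; right-hand side less left-hand side, taken between the separate, relaxed molecules of the two sides: that is either member's reaction energy; two reaction energies within 1.0 kcal/mol of each other are too close to call; otherwise the more negative one is named as the lower; the four reaction energies are electronic energies, computed for the gas phase.

The cyclopropyl member has a reaction energy of -26.0 kcal/mol at M06-2X/def2-TZVP, the methyl member one of -29.3 kcal/mol; the two differ by 3.3 kcal/mol, with the methyl member the lower.

At ωB97M-V/def2-TZVP the cyclopropyl member shows a reaction energy of -25.8 kcal/mol, the methyl member one of -28.6 kcal/mol; the methyl member's reaction energy is the lower of the two, by 2.8 kcal/mol.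

The difference, the methyl member's reaction energy less the cyclopropyl member's, is what a formal exchange would cost or give: the methyl member's reaction forwards together with the cyclopropyl member's backwards.

From M06-2X/def2-TZVP to ωB97M-V/def2-TZVP, +0.2 kcal/mol is the shift of the cyclopropyl member's reaction energy and +0.7 kcal/mol that of the methyl member's: the difference goes from -3.3 kcal/mol to -2.8 kcal/mol, a change of 0.5 kcal/mol.

The count for this class covers 527 pairs built from 530 reactions: one reaction energy shifts by 0.7 kcal/mol and a pair's difference by 0.2 kcal/mol (median sizes); in eight pairs out of ten the difference changes by 0.5 kcal/mol at most; a lower member is named at M06-2X/def2-TZVP in 373 pairs; at ωB97M-V/def2-TZVP that member stays lower in 354, gives way in none, and the call is too close in 19; that count includes this pair.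

In the case of one more pair from this class, take the difference as it stands at M06-2X/def2-TZVP and use that value at ωB97M-V/def2-TZVP: eight pairs out of ten stay within 0.5 kcal/mol; of the 373 ranked pairs the ranking survives in 354; one reaction energy alone shifts by 0.7 kcal/mol in the median, at least double the 0.2 kcal/mol of a difference; the accuracy of either level is not what these counts test.

This pair: a change of 0.5 kcal/mol in the difference, within the 0.5 kcal/mol that covers eight pairs in ten; and the methyl member keeps the lower reaction energy from M06-2X/def2-TZVP to ωB97M-V/def2-TZVP.

How often such an estimate holds was counted on some computed cases of the class; for further cases it may hold less often.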